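Student: If a paper quotes a barrier for this hydrogen shift, how far does that number depend on the level at which it was obtained?

Tutor: Start with the reactant as drawn, `O=[N+]([O-])c1ccc([C:1](=[CH2:4])/[CH:7]=[CH:9]\[CH3:6])cc1`. C1 carries the nitrophenyl ring, whose nitro group stands opposite the point of attachment. C1 is also double-bonded to the terminal methylene carbon C4 and single-bonded to C7. C7 is double-bonded to C9, and C9 holds the methyl carbon C6, which bears H6. The chain C4, C1, C7, C9, C6 is thus a diene with a methyl group at one end, and the geometry drawn at the C7 to C9 double bond puts C6 on the same side as C1.

Now the product, `O=[N+]([O-])c1ccc(/[C:1]([CH3:4])=[CH:7]/[CH:9]=[CH2:6])cc1`. H6 has left C6 and sits on C4. In terms of bonds, H6-C6 breaks and H6-C4 forms. The double bonds move along the chain. C1-C4 drops to a single bond. C7-C1 rises to a double bond. C9-C7 drops to a single bond. C6-C9 rises to a double bond. C4 ends as a methyl group and C6 as a terminal methylene carbon, while the nitrophenyl ring stays on C1 throughout.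

How high is the saddle point for this transfer, and what does each change of level do to the height? The saddle point and the minima on both sides were optimised once; every other level is a single point on those structures. For the convention, the level is B3LYP-D3(BJ)/def2-SVP in the gas phase and the energies are given in electronic energy, unless something else is named; a barrier is counted from the reactant at its lowest located minimum.

Take the shifts in turn, beginning with the relative of the geometry's own level that carries another basis set and no dispersion term: going from B3LYP-D3(BJ)/def2-SVP to B3LYP/6-31G(d)//B3LYP-D3(BJ)/def2-SVP, in electronic energy in the gas phase, moves the barrier, counted from the reactant at its lowest located minimum, by 0.8 kcal/mol, which counts as about the same. Keeping the method and exchanging only the basis set, going from B3LYP-D3(BJ)/def2-SVP to B3LYP-D3(BJ)/def2-TZVP//B3LYP-D3(BJ)/def2-SVP, in electronic energy in the gas phase, raises the barrier, counted from the reactant at its lowest located minimum, by 1.4 kcal/mol. With the next method and its own basis set, going from B3LYP-D3(BJ)/def2-SVP to M06-2X/6-311+G(d,p)//B3LYP-D3(BJ)/def2-SVP, in electronic energy in the gas phase, raises the barrier, counted from the reactant at its lowest located minimum, by 3.9 kcal/mol. For the remaining level, going from B3LYP-D3(BJ)/def2-SVP to ωB97X-D/def2-SVP//B3LYP-D3(BJ)/def2-SVP, in electronic energy in the gas phase, raises the barrier, counted from the reactant at its lowest located minimum, by 2.6 kcal/mol.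

With the shifts in hand, here are the heights themselves, which are what a paper quotes: the barrier in electronic energy above the reactant at its lowest located minimum in the gas phase, always with the saddle point and the minima on both sides as optimised at B3LYP-D3(BJ)/def2-SVP, comes to 32.6 kcal/mol at B3LYP-D3(BJ)/def2-SVP, 33.4 kcal/mol at B3LYP/6-31G(d), 34.1 kcal/mol at B3LYP-D3(BJ)/def2-TZVP, 36.5 kcal/mol at M06-2X/6-311+G(d,p) and 35.2 kcal/mol at ωB97X-D/def2-SVP.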